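Notes to self on a cycloaddition: `CC(=O)[CH:5]=[N+:4]=[N-:2].CS(=O)(=O)[C:9](C)=[CH2:7]>>CC(=O)[C@H:5]1[N:4]=[N:2][C@@:9](C)(S(C)(=O)=O)[CH2:7]1`.

Start with what sits where. In `CC(=O)[CH:5]=[N+:4]=[N-:2]` the carbon C5 carries one hydrogen and an acetyl group, and it is joined to N4, which is drawn with a positive charge. N4 is joined to the terminal N2, drawn with a negative charge. In `CS(=O)(=O)[C:9](C)=[CH2:7]` the alkene carbon C9 carries a methyl group and a methylsulfonyl group, while C7 is a plain methylene end. So one alkene carbon holds both substituents and the other holds none.

Reading the product `CC(=O)[C@H:5]1[N:4]=[N:2][C@@:9](C)(S(C)(=O)=O)[CH2:7]1`: C5-C7 forms and N2-C9 forms, so the acetyl-bearing carbon ends up joined to the methylene end, and the terminal nitrogen to the carbon with the methyl and methylsulfonyl groups. C5-N4 drops to a single bond, and C7-C9 drops to a single bond too. The product ring as drawn has five members, with both formal charges gone and two stereocentres, C5 and C9.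

At the saddle point the reacting atoms form a ring of five atoms, and the acetyl carbonyl group is s-trans to the C5-N4 bond. The geometry was found at B3LYP-D3(BJ)/def2-SVP in the gas phase; the other levels are single points on the structures optimised there.

Questions to keep open. How high is the climb from the two free molecules to this saddle point? How does that number differ from one level to another? How does the energy of the ring product stand against the two reactants?

Convention for these notes: what follows is electronic energy at B3LYP-D3(BJ)/def2-SVP in the gas phase wherever nothing else is named, with each barrier counted from the separated molecules.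

Barriers: with the saddle point and the minima on both sides kept as optimised at B3LYP-D3(BJ)/def2-SVP, the barrier in electronic energy above the separated molecules in the gas phase comes to 7.1 kcal/mol at B3LYP-D3(BJ)/def2-SVP, 7.5 kcal/mol at B3LYP-D3(BJ)/6-31G(d), 10.8 kcal/mol at M06-2X/6-311+G(d,p), 14.7 kcal/mol at M06-2X/def2-TZVP and 12.7 kcal/mol at ωB97X-D/6-311+G(d,p).

Reaction energies, same order of levels. The geometry's own level yields a reaction energy in electronic energy between the separate, relaxed molecules of the two sides at B3LYP-D3(BJ)/def2-SVP in the gas phase that comes to -32.4 kcal/mol. Next comes a reaction energy in electronic energy between the separate, relaxed molecules of the two sides at B3LYP-D3(BJ)/6-31G(d)//B3LYP-D3(BJ)/def2-SVP in the gas phase that comes to -33.1 kcal/mol. Then there is a reaction energy in electronic energy between the separate, relaxed molecules of the two sides at M06-2X/6-311+G(d,p)//B3LYP-D3(BJ)/def2-SVP in the gas phase that comes to -35.7 kcal/mol. After that I have a reaction energy in electronic energy between the separate, relaxed molecules of the two sides at M06-2X/def2-TZVP//B3LYP-D3(BJ)/def2-SVP in the gas phase that comes to -30.6 kcal/mol. The final entry is a reaction energy in electronic energy between the separate, relaxed molecules of the two sides at ωB97X-D/6-311+G(d,p)//B3LYP-D3(BJ)/def2-SVP in the gas phase that comes to -35.2 kcal/mol.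

Now the shifts of the barrier, level by level. Set against B3LYP-D3(BJ)/def2-SVP, B3LYP-D3(BJ)/6-31G(d)//B3LYP-D3(BJ)/def2-SVP moves the barrier, counted from the separated molecules, by 0.4 kcal/mol, which counts as about the same, both in electronic energy in the gas phase. Set against B3LYP-D3(BJ)/def2-SVP, M06-2X/6-311+G(d,p)//B3LYP-D3(BJ)/def2-SVP raises the barrier, counted from the separated molecules, by 3.7 kcal/mol, both in electronic energy in the gas phase. Set against B3LYP-D3(BJ)/def2-SVP, M06-2X/def2-TZVP//B3LYP-D3(BJ)/def2-SVP raises the barrier, counted from the separated molecules, by 7.5 kcal/mol, both in electronic energy in the gas phase. Set against B3LYP-D3(BJ)/def2-SVP, ωB97X-D/6-311+G(d,p)//B3LYP-D3(BJ)/def2-SVP raises the barrier, counted from the separated molecules, by 5.5 kcal/mol, both in electronic energy in the gas phase.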